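Which groups sit on the reacting atoms in `[CH3:5][OH:7].CC(C)[N:4]=[CH2:9]>>[CH2:5]=[O:7].CC(C)[NH:4][CH3:9]`? On the left stand two neutral molecules. `[CH3:5][OH:7]` is methanol: C5 bears O7 and three hydrogens, H5 among them, and O7 bears H7 besides C5. `[CH2:9]=[N:4]C(C)C` is an imine with an isopropyl group on N4: C9 is a methylene end, doubly bonded to N4 and bearing two hydrogens. The carbon of the isopropyl group that is joined to N4 bears one hydrogen and two methyl groups.

As drawn, from left to right, this step is an uncatalysed transfer of two hydrogens from an alcohol to an imine.

Which bonds are lost from the alcohol? Two bonds break, and both are bonds to hydrogen: H5-C5 at the carbon and O7-H7 at the oxygen. C5 and O7 stay joined, and C5-O7 rises to a double bond. The other two hydrogens on C5 keep their bonds.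

Which atoms of the imine receive the two hydrogens? Two bonds form. H5-C9 is the new bond at the carbon end of the imine, and H7-N4 is the new bond at its nitrogen. The hydrogen that stood on carbon therefore ends on carbon, and the hydrogen that stood on oxygen ends on nitrogen. C9 and N4 stay joined, and C9-N4 drops to a single bond.

Which parts of the imine take no part? The isopropyl group on N4 keeps every one of its bonds, and the two hydrogens drawn on C9 keep theirs.

What stands on the right? `C=O` is formaldehyde, and `[CH3:9][NH:4]C(C)C` is a secondary amine: its N4 now bears a hydrogen, and its C9 is now a methyl group. No formal charge stands on any atom on either side.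

Both barriers count from the separated molecules, at B3LYP-D3(BJ)/def2-SVP in the gas phase, with geometries and harmonic frequencies of that level; in this class two molecules meet at the saddle point. Added here is the change in zero-point energy, the energy that a molecule's vibrations keep even at absolute zero. 18.3 kcal/mol in electronic energy, 17.2 kcal/mol with zero-point energy: a correction of -1.1 kcal/mol. 76 reactions of the class are counted: their median correction is -1.3 kcal/mol, and four of five run from -2.0 kcal/mol to -0.7 kcal/mol. A margin of 0.7 kcal/mol around the electronic barrier less 1.3 kcal/mol took in at least four in five of these reactions: keep it for a further reaction. Here: 17.0 kcal/mol with the median correction, 17.2 kcal/mol by the calculation: 0.2 kcal/mol apart, inside the margin. This step's electronic barrier is better taken from ωB97M-V/def2-TZVP, which on the same geometries gives 30.1 kcal/mol.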